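Note to self, groups at the reacting atoms come first. The reactant is `C/[C:8](=[N:9]\c1ccccc1Cl)[O:7][c:6]1ccccc1`, an aryl imidate: C8 carries a methyl group, a single bond to O7 and a double bond to N9. O7 has a phenyl ring on its other side, bonded through the ring carbon C6, and that ring bears no substituent. Both ring neighbours of C6 carry a hydrogen. N9 has a second six-membered ring on it, with a chlorine on the ring carbon right next to the one bonded to N9. The product is `C[C:8]([N:9](c1ccccc1Cl)[c:6]1ccccc1)=[O:7]`, an acetamide with two aryl rings on its nitrogen. The step drawn here, read from left to right, is a Chapman rearrangement. Two bonds change at C6: C6-O7 breaks and the new bond C6-N9 forms. C6 passes from O7 to N9, from one end of the O7-C8-N9 chain to the other. Between those two ends, O7-C8 rises to a double bond and C8-N9 drops to a single bond. O7 has two partners on the left, C6 and C8, and only C8 on the right. N9 has two partners on the left, C8 and its ring carbon, and three on the right, with C6 as the new one. The unsubstituted ring ends up on the nitrogen that holds the chlorinated ring. Neither side carries a formal charge.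
The level is B3LYP-D3(BJ)/def2-SVP throughout, and the kind of energy is electronic; as its zero a barrier has the reactant at its lowest located minimum; nothing was optimised in a solvent model: the gas-phase geometries are kept, and the energy in such a model is computed on them as they are. From the gas phase to a conductor-like polarizable continuum model of acetonitrile this step's barrier goes from 42.8 kcal/mol to 41.6 kcal/mol: the change of medium shifts the barrier by -1.2 kcal/mol. Across the 151 steps counted in this class, the barrier shifts by a median of -2.1 kcal/mol, in eight of ten steps by -3.5 kcal/mol to -1.1 kcal/mol; this step, itself counted, lies within that span. Turning to a further step of this class, its barrier in the gas phase less 2.1 kcal/mol stands for the one in the conductor-like model of acetonitrile; the margin on that is 1.4 kcal/mol, the span's greatest distance from the median; the margin speaks of the shift alone and leaves open whether the continuum model is right; at 1.4 kcal/mol the margin is over half of the median's 2.1 kcal/mol: the rule says which way the barrier shifts rather than how far. Carried out on this step, the rule gives 42.8 kcal/mol less 2.1 kcal/mol, that is 40.7 kcal/mol, and the calculation in the conductor-like model of acetonitrile has 41.6 kcal/mol, and that leaves 0.9 kcal/mol, inside the margin; without the 2.1 kcal/mol of the rule the gap is 1.2 kcal/mol.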